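`CO[C:8]([CH:1]=[CH2:9])=[CH2:6].N#C/[CH:2]=[CH:7]/Cl`

The bonds to make are C9-C7 and C6-C2, two new carbon-carbon bonds between the two molecules. In the same step, C1-C8 rises to a double bond, while C9-C1, C8-C6 and C7-C2 each drop to a single bond. No atom leaves: every atom of both starting molecules is still present in the product.

The four-carbon partner is `CO[C:8]([CH:1]=[CH2:9])=[CH2:6]`, a diene with a methoxy group. Its chain runs C9, C1, C8, C6, with a methylene at each end, so C9 and C6 each carry two hydrogens. C1 carries one hydrogen. C8 carries no hydrogen and holds the methoxy group through its oxygen. That group therefore sits on an inner carbon of the diene, directly next to C6, one of the two carbons that receive a new bond.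

The other partner is `N#C/[CH:2]=[CH:7]/Cl`, an alkene of two carbons, C2 and C7, each with one hydrogen. C2 bears the cyano group and C7 bears the chlorine, and as drawn these two groups stand trans across the double bond. Both groups therefore sit directly on reacting atoms: the cyano group on the carbon that meets C6, the chlorine on the carbon that meets C9.

The product is `CO[C:8]1=[CH:1][CH2:9][C@@H:7](Cl)[C@H:2](C#N)[CH2:6]1`, a ring of six carbons that runs C8, C1, C9, C7, C2, C6 and back to C8. Its one ring double bond lies between C8 and C1, and the methoxy group stays on C8. C9 and C6 are now ring methylenes. The chlorine stays on C7 and the cyano group on C2, so these two groups end up on neighbouring ring carbons, each of which keeps one hydrogen and is drawn with a defined configuration. C6 alone separates C2 from C8, and C7 stands opposite C8 in the ring.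

A card of this reaction's class is counted over 50 reactions that we have computed ourselves, each with a path that joins its two ends; each is, as drawn, a Diels-Alder reaction; all of them are computed here along the path that puts the dienophile's carbonyl, cyano or nitro group exo (away from the diene's inner carbons) and places the carbon that bears it 1,3 to the diene's substituted carbon on the new ring, and pair a 2-substituted open-chain diene with an (E)-1,2-disubstituted alkene. At ωB97M-V/def2-TZVP//B3LYP-D3(BJ)/def2-SVP in the gas phase, all energies are electronic; a barrier counts from the separated molecules. The card's barriers have a median of 19.4 kcal/mol; eight of ten lie between 16.4 kcal/mol and 24.2 kcal/mol. As an estimate for a member left out, the median of the others has a mean absolute error of 2.6 kcal/mol; for 54% of the members it lies within two kcal/mol. The card's estimate for this reaction, made without it, comes to 19.3 kcal/mol. The calculation gives a barrier of 22.4 kcal/mol. This barrier lies inside the span in which eight of ten of the card's barriers lie. The estimate missed by 3.1 kcal/mol, too low; that is about as large as the card's mean error of 2.6 kcal/mol. At the saddle point, for C9-C7 eight of ten of the card's reactions have 2.07 Å to 2.18 Å, the card estimates 2.13 Å, and the calculation gives 2.12 Å; for C6-C2 eight of ten of the card's reactions have 2.26 Å to 2.47 Å, the card estimates 2.38 Å, and the calculation gives 2.36 Å. By how far its bonds have changed, this is an early transition state.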